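How far does the barrier of this one step differ from one level of theory to another?

The bonds to watch are those in `CC(O)[CH2:7]/[N:8]=[C:9](/N)[CH3:4]>>CC(O)/[CH:7]=[N:8]\[C-:9]=[NH2+].[CH4:4]`: C7-H7 and C4-C9 break, C4-H7 forms, N8-C9 drops to a single bond, and C7-N8 rises to a double bond. Read the left side atom by atom. H7 is bonded to C7, and C7 is bonded to N8. N8 is double-bonded to C9, which carries an amino group and the methyl carbon C4. On the right, C4 has left C9 and holds the former H7, so methane departs in the same step. The remaining fragment has C9 drawn with a formal negative charge, double-bonded to a positively charged nitrogen that bears two hydrogens.

The saddle point and the minima on both sides of it were optimised at B3LYP-D3(BJ)/def2-SVP, and every other level is a single point on those geometries. The level is B3LYP-D3(BJ)/def2-SVP in the gas phase and the energies are given in electronic energy, unless something else is named; a barrier is counted from the minimum at the reactant end of the path.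

Three questions are open. What does going from the level of the geometry to each other level do to the barrier? How high is the barrier at each level? And what is the reaction energy at each?

Begin with the dispersion term. At B3LYP-D3(BJ)/def2-SVP, in electronic energy, the D3(BJ) dispersion term moves the barrier, counted from the minimum at the reactant end of the path, by 0.4 kcal/mol, which counts as about the same. Two further levels remain. In electronic energy in the gas phase, the change from B3LYP-D3(BJ)/def2-SVP to M06-2X/def2-TZVP//B3LYP-D3(BJ)/def2-SVP raises the barrier, counted from the minimum at the reactant end of the path, by 6.8 kcal/mol. For the remaining level, in electronic energy in the gas phase, the change from B3LYP-D3(BJ)/def2-SVP to ωB97M-V/def2-TZVP//B3LYP-D3(BJ)/def2-SVP raises the barrier, counted from the minimum at the reactant end of the path, by 7.3 kcal/mol.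

Now the barriers themselves, level by level. The barrier in electronic energy above the minimum at the reactant end of the path in the gas phase, always with the saddle point and the minima on both sides as optimised at B3LYP-D3(BJ)/def2-SVP, comes to 90.7 kcal/mol at B3LYP-D3(BJ)/def2-SVP, 91.1 kcal/mol at B3LYP/def2-SVP, 97.6 kcal/mol at M06-2X/def2-TZVP and 98.0 kcal/mol at ωB97M-V/def2-TZVP.

The two ends of the path are still to be compared. The calculation arrives at a reaction energy in electronic energy between the minima at the two ends of the path at B3LYP-D3(BJ)/def2-SVP in the gas phase that comes to 41.9 kcal/mol. Beside it stands a reaction energy in electronic energy between the minima at the two ends of the path at B3LYP/def2-SVP//B3LYP-D3(BJ)/def2-SVP in the gas phase that comes to 41.2 kcal/mol. Next comes a reaction energy in electronic energy between the minima at the two ends of the path at M06-2X/def2-TZVP//B3LYP-D3(BJ)/def2-SVP in the gas phase that comes to 45.8 kcal/mol. The final entry is a reaction energy in electronic energy between the minima at the two ends of the path at ωB97M-V/def2-TZVP//B3LYP-D3(BJ)/def2-SVP in the gas phase that comes to 46.2 kcal/mol.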